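Bonds to settle in `C[C:4](C)=[S+:6][O-:2].CC(C)(C)[C:7]#[C:3]C>>CC(C)(C)[C:7]1=[C:3](C)[C:4](C)(C)[S:6][O:2]1`: C4-C3 forms and O2-C7 forms. C4-S6 drops to a single bond. C3-C7 is drawn as a triple bond on the left and as a double bond on the right. Nothing on the drawing breaks outright.

Reading the atoms off once, for later: C4 carries two methyl groups and is double-bonded to S6, which bears the positive formal charge, and O2 on S6 bears the negative one. On the alkyne, C7 carries the tert-butyl group and C3 carries a methyl group. In the product O2 sits on C7 and C4 sits on C3, and the chain C7, C3, C4, S6, O2 is closed into a five-membered ring with both formal charges gone.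

The step drawn here, read from left to right, is a 1,3-dipolar cycloaddition of a sulfine (a thiocarbonyl oxide) to an alkyne.

The saddle point and the minima on both sides come from one optimisation at B3LYP-D3(BJ)/def2-SVP in gas phase, and every other level here is a single point on those geometries. At the saddle point the reacting atoms form a ring of five atoms. So the open questions for these notes: how high is the barrier at the geometry's own level, what does each other level give on the same structures, and how large and in which direction is each shift?

Convention for everything below: barriers are counted from the complex of the two partners; unless something else is named they are given in electronic energy, in the gas phase, at B3LYP-D3(BJ)/def2-SVP. The optimisation level itself gives a barrier of 23.2 kcal/mol in electronic energy above the complex of the two partners at B3LYP-D3(BJ)/def2-SVP in the gas phase. The first single point comes to a barrier of 26.8 kcal/mol in electronic energy above the complex of the two partners at B3LYP/def2-SVP//B3LYP-D3(BJ)/def2-SVP in the gas phase. Swapping the basis set brings a barrier of 26.0 kcal/mol in electronic energy above the complex of the two partners at B3LYP/6-31G(d)//B3LYP-D3(BJ)/def2-SVP in the gas phase. Keeping that basis set and swapping the functional brings a barrier of 24.5 kcal/mol in electronic energy above the complex of the two partners at M06-2X/6-31G(d)//B3LYP-D3(BJ)/def2-SVP in the gas phase. The last single point gives a barrier of 28.8 kcal/mol in electronic energy above the complex of the two partners at ωB97X-D/6-311+G(d,p)//B3LYP-D3(BJ)/def2-SVP in the gas phase.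

Now the energy of the whole step, in the same order of levels. The optimisation level has a -43.9 kcal/mol reaction energy in electronic energy between the minima at the two ends of the path at B3LYP-D3(BJ)/def2-SVP in the gas phase. The first single point has a -40.8 kcal/mol reaction energy in electronic energy between the minima at the two ends of the path at B3LYP/def2-SVP//B3LYP-D3(BJ)/def2-SVP in the gas phase. Next comes a -40.1 kcal/mol reaction energy in electronic energy between the minima at the two ends of the path at B3LYP/6-31G(d)//B3LYP-D3(BJ)/def2-SVP in the gas phase. After that stands a -50.9 kcal/mol reaction energy in electronic energy between the minima at the two ends of the path at M06-2X/6-31G(d)//B3LYP-D3(BJ)/def2-SVP in the gas phase. The last entry is a -43.0 kcal/mol reaction energy in electronic energy between the minima at the two ends of the path at ωB97X-D/6-311+G(d,p)//B3LYP-D3(BJ)/def2-SVP in the gas phase.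

Back to the barrier, for the shifts, again level by level. To begin with, at B3LYP-D3(BJ)/def2-SVP, in electronic energy, the D3(BJ) dispersion term lowers the barrier, counted from the complex of the two partners, by 3.6 kcal/mol. For the second single point, set against B3LYP-D3(BJ)/def2-SVP, B3LYP/6-31G(d)//B3LYP-D3(BJ)/def2-SVP raises the barrier, counted from the complex of the two partners, by 2.8 kcal/mol, both in electronic energy in the gas phase. For the third, set against B3LYP-D3(BJ)/def2-SVP, M06-2X/6-31G(d)//B3LYP-D3(BJ)/def2-SVP raises the barrier, counted from the complex of the two partners, by 1.4 kcal/mol, both in electronic energy in the gas phase. And for the fourth, set against B3LYP-D3(BJ)/def2-SVP, ωB97X-D/6-311+G(d,p)//B3LYP-D3(BJ)/def2-SVP raises the barrier, counted from the complex of the two partners, by 5.6 kcal/mol, both in electronic energy in the gas phase. Outside that comparison, ωB97M-V/def2-TZVP, which benchmarks usually find more accurate, gives this step a barrier of 30.3 kcal/mol and a reaction energy of -37.3 kcal/mol on the same geometries.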